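`C[CH:8](C)[C@H:9]1C[C@H:7]1[OH:4]`

Which bonds have to be made and broken between H4, H8, C8, O4, C7 and C9? You read them off the reaction as drawn: `C[CH:8](C)[C@H:9]1C[C@H:7]1[OH:4]>>C[C:8](C)=[CH:9]C[CH:7]=[O:4].[H][H]`. The bonds that change in this step: a hydrogen-hydrogen bond forms, a carbon-carbon bond breaks, a carbon-hydrogen bond breaks, a hydrogen-oxygen bond breaks, a carbon-carbon single bond becomes a double bond and a carbon-oxygen single bond becomes a double bond; the members of its class, steps that start from one molecule, drawn from two public data sets and recomputed here, share this pattern. Of a structure only the changing bonds, and which of them have an atom in common, decide on membership; 8 non-hydrogen atoms is the largest member's size.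

What are you looking at on the left? It is a cyclopropanol, `C[CH:8](C)[C@H:9]1C[C@H:7]1[OH:4]`, with a three-membered carbon ring made of C7, C9 and one methylene carbon. Where do the reacting atoms sit? C7 is a ring carbon that carries O4 as its hydroxyl group, and O4 carries H4. C9 is the neighbouring ring carbon, with one hydrogen of its own, and it carries the isopropyl group through C8. C8 bears two methyl groups and H8. Now take the changes by label. C9-C7 breaks and the ring opens. C8-H8 and O4-H4 break as well, and H8-H4 forms, which gives you `[H][H]`. What is new in `C[C:8](C)=[CH:9]C[CH:7]=[O:4]`, the open chain on the right? C8-C9 rises to a double bond and C7-O4 rises to a double bond, and C7 is now an aldehyde carbon bearing one hydrogen. At the saddle point the reacting atoms H4, H8, C8, C9, C7 and O4 form a ring of six atoms.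

Electronic energies in the gas phase, barriers from the minimum at the reactant end of the path; both levels on geometries from B3LYP-D3(BJ)/def2-SVP. This step's barrier is 50.0 kcal/mol at B3LYP-D3(BJ)/def2-SVP and 57.9 kcal/mol at ωB97M-V/def2-TZVP: it moves by +7.9 kcal/mol. Eight of ten of the 42 steps of its class computed alike show a move between +7.9 kcal/mol and +10.5 kcal/mol, with a median of +9.6 kcal/mol: this step lies at the lower edge of that span. For a next step of this class computed alike, add the class's median to its barrier at B3LYP-D3(BJ)/def2-SVP and allow 1.7 kcal/mol either way for the barrier at ωB97M-V/def2-TZVP: the sum lay that near in eight of ten or more of the steps counted. Taken as it is, this step's barrier at B3LYP-D3(BJ)/def2-SVP misses the one at ωB97M-V/def2-TZVP by 7.9 kcal/mol; the class's median added gives a sum of 59.6 kcal/mol, 1.7 kcal/mol away: within the allowance. The 42 steps counted include this step.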